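`C[C@@H:5]1[CH:4]=[C:6](C(F)(F)F)[CH2:7][N:9]=[N:3]1`

Two bonds have to break here: C5-N3 and C7-N9. One ring gets cut into two pieces, so this is a fragmentation with one reactant and two products. With labels, the reactant is `C[C@@H:5]1[CH:4]=[C:6](C(F)(F)F)[CH2:7][N:9]=[N:3]1`. Walking round the ring: N3 is double-bonded to N9, N9 is singly bonded to C7, C7 is a methylene carbon bonded to C6, C6 is double-bonded to C4, C4 is bonded to C5, and C5 is bonded back to N3. That makes a six-membered ring of four carbons and two adjacent nitrogens, with two double bonds in it. Note the substituents. C5 is a saturated ring carbon and a stereocentre as drawn, with a methyl group and one hydrogen, and it sits directly on N3. C6 is a double-bond carbon and carries the trifluoromethyl group. Its ring neighbour C7 has two hydrogens and sits directly on N9. C4 has one hydrogen and no group.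

Now the changes at the remaining atoms. N9-N3 rises to a triple bond, and the two nitrogens end up as dinitrogen, `N#N`. In the carbon chain, C5-C4 rises to a double bond, C6-C7 rises to a double bond, and C4-C6 drops to a single bond. The four carbons stay connected in the order C5, C4, C6, C7 and make up the open-chain diene `[CH2:7]=[C:6](/[CH:4]=[CH:5]/C)C(F)(F)F`. The methyl group stays on C5, now a double-bond carbon at one end of the diene, and the stereocentre is gone. As drawn, the methyl group and C6 are trans across that double bond. The trifluoromethyl group stays on C6, an inner carbon of the diene. C4 is the other inner carbon and keeps its hydrogen. C7 is the bare methylene end.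

36 reactions that we have computed ourselves make up a card of this reaction's class: each, as drawn, a retro-Diels-Alder loss of dinitrogen from a 3,6-dihydropyridazine to a diene, each with a path that joins its two ends; all of them start from a 3,6-dihydropyridazine with groups beside nitrogen and on the double bond, and vary in the group on a double-bond carbon of 3,6-dihydropyridazine, with a fixed methyl group on the saturated ring carbon on the far side of the double bond. Energies are electronic energies at ωB97M-V/def2-TZVP//B3LYP-D3(BJ)/def2-SVP in the gas phase; a barrier counts from the minimum at the reactant end of the path. On the card the middle eight tenths of the barriers run from 11.6 kcal/mol to 12.9 kcal/mol, around a median of 12.3 kcal/mol. Tried on its own members, each left out in turn, the median of the others misses the calculated barrier by 0.5 kcal/mol on the mean; 97% of these estimates lie within two kcal/mol. The card's estimate for this reaction, made without it, comes to 12.3 kcal/mol. Calculated, the barrier is 11.9 kcal/mol. Against the card's middle eight tenths this barrier lies inside the span. At 0.4 kcal/mol too high, the estimate's miss is about as large as the card's mean error of 0.5 kcal/mol. At the saddle point, for C5-N3 eight of ten of the card's reactions have 1.84 Å to 1.90 Å, the card estimates 1.87 Å, and the calculation gives 1.89 Å; for C7-N9 eight of ten of the card's reactions have 1.74 Å to 1.81 Å, the card estimates 1.78 Å, and the calculation gives 1.77 Å. The saddle point is early, judged by how far the bond changes have come.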